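Which bonds change in this palladium alkyl, and what does the step cost? Look at it: `[Pd:5]([Br:2])(<-[P:4](c1ccccc1)(c1ccccc1)c1ccccc1)[CH2:1][CH2:3]c1ccccc1/C=c1\sc2nc(nn2c1=O)-c1ccccc1>>[PdH:5]<-1([Br:2])(<-[P:4](c2ccccc2)(c2ccccc2)c2ccccc2)<-[CH2:1]=[CH:3]1c1ccccc1/C=c1\sc2nc(nn2c1=O)-c1ccccc1` By the drawing, Pd5-H3 forms, and C3-H3 breaks; C3 joins Pd5 as part of the bound alkene. In kind, the step is a beta-hydride elimination at palladium. Now read what sits on the metal. At the start Pd5 carries triphenylphosphine and bromide. Pd5 also bonds C1, and the next carbon, C3, carries H3 and an aryl ring whose ortho arm ends in a fused heterocycle. At the start H3 and C3 are held by Pd5 in an agostic contact, which the drawing omits. At the start C1 stands across Pd5 from P4, at the end the former H3 from Br2, and no rearranged form was calculated. Energies and coordinates are those of OrbMol v2 (a neural network potential). Here is the forecaster's account, which you can read as a set of reasons to test.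

Given the drawing, the type of step and a note on the start, and no number, the forecaster judged that the agostic bond already filled the fourth site of the square around palladium, leaving no ligand to expel and no rotation to make. It took the barrier to cover only the passage of H3 from C3 to Pd5, a transfer it held to be easy at a metal of this kind. With C1 opposite P4, it placed H3 opposite the bromide and liked that seat, as the weakly donating bromide left the site ready to accept a hydride and kept the hydride away from the position opposite the phosphine. It saw C3 as benzylic, with the aryl ring helping both the developing positive charge and the forming alkene, though it suspected that the bulky ortho heterocycle might twist the ring and limit that help. Otherwise it treated that substituent as remote from the metal, acting through its bulk and weak polarisation. With the agostic bond already stretched and the product only a little uphill, it forecast a low barrier. It pictured a late saddle point, with Pd5-H3 almost at its final hydride length, C3-H3 largely broken and only a residual contact between those two atoms.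

OrbMol v2 imitates ωB97M-V/def2-TZVPD; a small network taught at this level on similar steps corrected the electronic energies. Now to the computed path. The scale is gas-phase electronic energy, from the first minimum. The step crosses a 2.6 kcal/mol barrier. The path was traced from one initial conformer. The guess of 5.5 kcal/mol for the barrier proved 2.9 kcal/mol too high. The end lies at -0.8 kcal/mol against the start, which counts as level. In one direction, forward or back, the barrier is near the error of the method. Zero-point energy is missing from the electronic energies, and a hydrogen moves in this step.

Next, hold in view the two contacts of the travelling hydrogen. C3-H3 moves from 1.19 Å before the step to 1.65 Å at the saddle point. For C3-H3 in the transition structure the forecast was 1.55 Å, 0.10 Å too short. Pd5-H3 is 1.57 Å in the transition state and 1.53 Å after the step. On Pd5-H3 at the saddle the forecaster said 1.60 Å, which is 0.03 Å too long. Then follow the chain as the alkyl turns into the bound alkene. Before the step Pd5-C3 is 2.33 Å, at the saddle point 2.26 Å. At the saddle point Pd5-C1 comes to 2.12 Å; it is 2.01 Å before the step and 2.30 Å after the step. C1-C3 runs from 1.49 Å through 1.40 Å in the transition structure to 1.36 Å. Last come the two ligands. Pd5-P4 passes from 2.38 Å through 2.31 Å in the transition structure to 2.25 Å. At the transition state Pd5-Br2 comes to 2.49 Å; it is 2.44 Å before the step and 2.53 Å after the step.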